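In the reactant `C[C:8]([O:7][C@@H:4](c1ccccc1)[CH:3]=[CH2:5])=[CH2:2]`, the oxygen O7 links two unsaturated pieces. On one side it is bonded to C8, which carries a methyl group and a double bond to the methylene end C2. On the other side it is bonded to C4, which carries a phenyl ring and the vinyl group made of C3 and the methylene end C5.

What has to change to reach `C[C:8](=[O:7])[CH2:2][CH2:5]/[CH:3]=[CH:4]/c1ccccc1`? In the product C2 and C5 are joined, and O7 and C4 are no longer bonded. C2-C5 forms and O7-C4 breaks. C8-O7 rises to a double bond and becomes the carbonyl group of a methyl ketone. C4-C3 rises to a double bond next to the phenyl ring. C2-C8 drops to a single bond, and C3-C5 drops to a single bond as well.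

What shape do the reacting atoms take where the change happens? At the saddle point C2, C8, O7, C4, C3 and C5 form a ring of six atoms, and the calculation finds it as a chair.

On which structures do the energies stand? The saddle point and the minima on both sides were optimised once, and each further level is a single point on those structures. As for the convention, the level is B3LYP-D3(BJ)/def2-SVP in the gas phase and the energies are given in electronic energy, unless something else is named; a barrier is counted from the reactant at its lowest located minimum.

How high is the barrier at each of the three levels? According to the calculation, keeping the structures of the saddle point and of the minima on both sides as B3LYP-D3(BJ)/def2-SVP gave them, the barrier in electronic energy above the reactant at its lowest located minimum in the gas phase is 24.0 kcal/mol at B3LYP-D3(BJ)/def2-SVP, 21.8 kcal/mol at B3LYP-D3(BJ)/def2-TZVP and 25.2 kcal/mol at PBE0-D3(BJ)/def2-TZVP.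

What does the step release at the geometry's own level? The computed answer is a -23.1 kcal/mol reaction energy in electronic energy between the separate, relaxed molecules of the two sides at B3LYP-D3(BJ)/def2-SVP in the gas phase. With the second level comes a -22.9 kcal/mol reaction energy in electronic energy between the separate, relaxed molecules of the two sides at B3LYP-D3(BJ)/def2-TZVP//B3LYP-D3(BJ)/def2-SVP in the gas phase. The third level yields a -24.0 kcal/mol reaction energy in electronic energy between the separate, relaxed molecules of the two sides at PBE0-D3(BJ)/def2-TZVP//B3LYP-D3(BJ)/def2-SVP in the gas phase.

How does each of the other two barriers stand against that of the geometry's own level? For the first of them, in electronic energy in the gas phase, the change from B3LYP-D3(BJ)/def2-SVP to B3LYP-D3(BJ)/def2-TZVP//B3LYP-D3(BJ)/def2-SVP lowers the barrier, counted from the reactant at its lowest located minimum, by 2.2 kcal/mol. For the other, in electronic energy in the gas phase, the change from B3LYP-D3(BJ)/def2-SVP to PBE0-D3(BJ)/def2-TZVP//B3LYP-D3(BJ)/def2-SVP raises the barrier, counted from the reactant at its lowest located minimum, by 1.2 kcal/mol.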